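Let us put on the board what the forecaster could see, and what not. It could see the drawn reactant `C=[C:8](C(O)(O)N[CH3:2])[OH:9]`, the two drawn products `C=[C:8]1C(O)(O)N[CH2:2]1` and `[OH2:9]`, and the list of four bonds that change. It could see no energy, no distance and no bond order.

We read the drawing ourselves before we go on. C2 is the methyl carbon on nitrogen, and H2 is one of its hydrogens. C8 is the vinylic carbon that carries the hydroxyl oxygen O9. Between reactant and products C2-C8 forms and O9-H2 forms, while C2-H2 breaks and C8-O9 breaks. The reacting atoms C2, H2, O9 and C8 make a ring of four atoms at the transition state, and the new carbon-carbon bond closes a four-membered ring with nitrogen in it, so water is the second product.

Now the reasoning from the structures alone. The forecaster reasoned that the hydrogen on C2 should be hard to remove, since the neighbouring nitrogen would help it only slightly. It reasoned that a neutral hydroxyl oxygen would be a poor taker of that hydrogen. The forecaster thought that the hydroxyl group would be a poor leaving group, and that it could depart as water only with H2 arriving on it. It argued that closing so small a ring should cost energy before any bond is made. The forecaster concluded that the barrier should be high. It expected the product to be the costlier side, so it expected a transition state close to the product in character. The forecaster pictured the carbon-carbon bond as substantially made there, and it pictured the bond from C2 to H2 as well stretched.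

We turn to the geometry of the saddle point, where the calculation gives lengths of 2.15 Å for C2-C8 and 1.02 Å for O9-H2 and 1.90 Å for C2-H2 and 1.72 Å for C8-O9 at the transition state. To ask how far each bond has changed we need a convention: charges are IAO charges and bond orders are Wiberg bond orders in the IAO basis, at B3LYP-D3(BJ)/def2-SVP on the data set's geometries. On the two bonds to hydrogen: C2-H2 stands at 85% of its change in bond order at the transition state, and O9-H2 stands at 76% of its change in bond order. On the two bonds at C8: C2-C8 stands at 41% of its change in bond order, and C8-O9 stands at 47% of its change in bond order. Over all four, the four forming and breaking bonds have made 62% of their change in bond order on average. The calculation also gives a synchronicity of 0.81 at the transition state.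

Next we need energies, and again a convention comes with them: barriers are counted from the reactant as the data set optimised it on its own; unless something else is named they are given in electronic energy, in the gas phase, at B3LYP-D3/TZVP. The energies are the RGD1 data set's own, at B3LYP-D3/TZVP; the set assigned the saddle point to this reaction with a trained classifier and reports no path followed from it at a DFT level; bond orders and charges are ours, at B3LYP-D3(BJ)/def2-SVP on the data set's geometries. For the forward step the calculation gives a barrier in electronic energy at B3LYP-D3/TZVP in the gas phase (above the reactant as the data set optimised it on its own) that comes to 97.8 kcal/mol. Between the two sides it gives a reaction energy in electronic energy at B3LYP-D3/TZVP in the gas phase (between the molecules of the two sides, each as the data set optimised it on its own) that comes to 22.0 kcal/mol. For the way back it gives a 75.8 kcal/mol reverse barrier in electronic energy at B3LYP-D3/TZVP in the gas phase (above the separate products, each as the data set optimised it on its own).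

We go through the items one by one. On the character of the saddle point: the blind forecast that the transition state would be late holds: the saddle point is late. On the new carbon-carbon bond: the blind forecast of 2.12 Å for C2-C8 at the transition state came out 0.03 Å too short, which counts as a hit. On the bond from carbon to hydrogen: the forecast of 1.45 Å for C2-H2 came out 0.45 Å too short. On the height of the climb: the blind forecast of 70.0 kcal/mol for the barrier in electronic energy at B3LYP-D3/TZVP in the gas phase (above the reactant as the data set optimised it on its own) came out 27.8 kcal/mol too low.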